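Let us begin at the whiteboard. The forecaster sees the drawn structures, the bonds that change, the level and the medium, and it sees no number of the calculation. We write the step on the board: `COc1c(ccc(c1O)[C:8]1SC[C:3](C)[N:6]=1)OC.N#C[CH:5]=[CH2:9]>>[C:8]1(SC[C@:3]([CH2:9][CH:5]C#N)(C)[N:6]=1)c1ccc(c(OC)c1O)OC`. The step is an addition of a carbon radical to an alkene that bears an acceptor group. C3-C9 is the bond that forms, and in the product as drawn the radical stands on C5.

Now the reasoning from those structures alone. The forecaster reasoned that the spin of the substrate was shared across C3, N6 and C8. It reasoned that the sulfur and the aryl ring on C8 added to that stabilisation. Addition at C3 would give all of this up. The forecaster expected the new sigma bond and the cyano-stabilised radical on C5 to repay much of the loss. That should put the barrier above the one for a simple alkyl radical adding to acrylonitrile. The forecaster argued that a nucleophilic radical and an electron-poor alkene should give some polar help. The methyl group and the ring around C3 should add a cost on pyramidalising. Tightening the weakly bound pair should add a further free-energy penalty to the electronic barrier. The forecaster concluded with a single value for that free-energy barrier. A stabilised radical and a small driving force should make the transition state somewhat later than usual. The forecaster inferred a forming C3-C9 bond slightly shorter than the typical early value.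

Now we turn to the calculation. At the top of the energy column we write the setting: gas-phase free energy (low modes after Grimme, 298 K, 1 atm), with barriers measured from the complex of both partners. A neural network potential named OrbMol v2 provided both geometries and energies.

How high is the step? The computation gives a barrier of 15.0 kcal/mol; the blind guess of 15.0 kcal/mol for the barrier was right to the printed digit. Setting the product against the reactant, we write down a -3.3 kcal/mol reaction energy, from one end of the path to the other. One conformer and arrangement of the partners was followed, and a lower one may exist.

Next come the bonds around C3, one picture at a time. In the reactant picture we read C9-C5 measuring 1.33 Å at the path's start, N6-C3 measuring 1.30 Å at the path's reactant end and C8-N6 measuring 1.34 Å at the path's start. The product picture has C9-C5 of length 1.49 Å at the path's end, N6-C3 measuring 1.46 Å at the end of the path and C8-N6 measuring 1.27 Å at the path's end. The new bond there shows a C3-C9 length of 1.56 Å at the path's end. Between these two pictures stands the saddle point, and we set it beside them. It has C9-C5 measuring 1.37 Å at the transition state, N6-C3 measuring 1.37 Å at the saddle and C8-N6 measuring 1.29 Å at the saddle. One bond remains on the board, and the same saddle point has C3-C9 of length 2.13 Å in the transition state; the forecast of 2.20 Å for C3-C9 turned out 0.07 Å too long. The potential was fitted to ωB97M-V with def2-TZVPD.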